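The two reactions are `C[C:1](=O)[O:4]/[CH:5]=[N:6]/C1OCCO1>>C[C:1](=O)[N:6](C1OCCO1)[CH:5]=[O:4]` for the 1,3-dioxolan-2-yl member and `CC(C)/[N:6]=[CH:5]/[O:4][C:1](C)=O>>CC(C)[N:6]([C:1](C)=O)[CH:5]=[O:4]` for the isopropyl member. The pair shown is made of two reactions of a single class: each time, from left to right as drawn, a Mumm rearrangement.

Both reactions change bonds among the same four labelled atoms: C1, O4, C5 and N6. On each left-hand side stands one molecule: the acetyl carbon C1 is bonded to O4, O4 to C5, and C5, which bears one hydrogen, is double-bonded to N6. On each right-hand side stands one molecule again, in which N6 carries three carbon substituents: the acetyl group through C1, the formyl group through C5, and the varied group. The right-hand side has the bond N6-C1, which the left-hand side lacks, and the bond O4-C1 is gone. C5-O4 rises to a double bond, and C5-N6 drops to a single bond. The one group changed from one member to the other is the substituent on N6. In the 1,3-dioxolan-2-yl member it is a five-membered ring in which the carbon bonded to N6 lies between the two ring oxygens; in the isopropyl member it is a carbon bonded to N6 and bearing two methyl groups. On both sides of each reaction this group sits directly on N6, an atom whose bonds change.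

The same structures, optimised at B3LYP-D3(BJ)/def2-SVP, are used for both kinds of energy, and the harmonic frequencies come from that level; a difference of 1.0 kcal/mol or less is too close to call; above that, the lower reaction energy is the more negative or less positive one; what is compared throughout is the reaction energy at B3LYP-D3(BJ)/def2-SVP in the gas phase; one definition serves both members: right-hand side less left-hand side, taken between the reactant and the product, each at its lowest located minimum; in the free energies the temperature is 298.15 K and each molecule is an ideal gas at 1 atm. The reaction energies in electronic energy are -15.4 kcal/mol (the 1,3-dioxolan-2-yl member) and -16.6 kcal/mol (the isopropyl member): the isopropyl member is lower in reaction energy by 1.2 kcal/mol. For the reaction energy in free energy the calculation returns -13.7 kcal/mol for the 1,3-dioxolan-2-yl member and -14.5 kcal/mol for the isopropyl member; the two differ by 0.8 kcal/mol: too close to call. The difference, the isopropyl member's reaction energy less the 1,3-dioxolan-2-yl member's, is what a formal exchange would cost or give: the isopropyl member's reaction forwards together with the 1,3-dioxolan-2-yl member's backwards. The 1,3-dioxolan-2-yl member's reaction energy shifts by +1.7 kcal/mol between electronic energy and free energy; the isopropyl member's shifts by +2.1 kcal/mol; with its sign, the difference is -1.2 kcal/mol before and -0.8 kcal/mol after the change, 0.4 kcal/mol apart. For 141 counted pairs from 117 reactions of the class, by size, reaction energies shift by 1.6 kcal/mol in the median and differences change by 0.6 kcal/mol; eight in ten differences change by no more than 1.0 kcal/mol; of 100 pairs with a lower member in electronic energy, that member is still the lower in free energy in 95, the other one in none, and the call is too close in 5; this pair is one of the pairs counted for the class. Looking ahead to the next pair of this class, take the difference in free energy to be its value in electronic energy: within 1.0 kcal/mol of that value eight times out of ten; the lower member stays the lower in 95 of 100 pairs that can be ranked; single reaction energies are shifted at least twice as much, 1.6 kcal/mol against 0.6 kcal/mol in the median; the accuracy of the harmonic treatment is not what these counts test. The rule, applied to this pair, misses by 0.4 kcal/mol, within the 1.0 kcal/mol allowed; the ranking that can be given in electronic energy, with the isopropyl member lower, is too close to call in free energy.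

How often such an estimate holds was counted on some computed cases of the class; for further cases it may hold less often.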